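A forecaster shown only `CC(=O)[N-:3]/[N+:9](C)=[N:5]/C.CC(=O)[C:1]#[CH:4]>>CC(=O)[N:3]1[N:9](C)[N:5](C)[CH:4]=[C:1]1C(C)=O` would look first at the chain of three nitrogen atoms and at the carbon-carbon triple bond that must meet its two ends. As drawn, from left to right, this step is a 1,3-dipolar cycloaddition of an azimine to an alkyne. Partner A is `C/[N:5]=[N+:9](\C)[N-:3]C(C)=O`, which bears N3, N5 and N9, and partner B is `[CH:4]#[C:1]C(C)=O`, which bears C1 and C4. In partner A the chain runs from N3, which carries an acetyl group and the formal negative charge, through N9, which carries a methyl group and the formal positive charge, to N5, which carries the other methyl group. In partner B, C4 is the terminal alkyne carbon with its hydrogen, and C1 is the internal carbon bearing the second acetyl group. As drawn, N5 bonds to C4 and N3 bonds to C1, and these two new bonds close a five-membered ring of N3, N9, N5, C4 and C1. In the product C4-C1 is drawn as a double bond, N5-N9 drops to a single bond, and an acetyl group stands on each of the neighbouring ring atoms N3 and C1.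

The forecaster reasoned that the acylated N3 would be the most nucleophilic end of the chain. It reasoned that this nitrogen would prefer the terminal carbon of the alkyne, since the ketone should polarise the triple bond and should leave C4 electron-poor. The pairing of N3 with C1 was thought to be a poor electronic match. Two acetyl groups would also come to stand side by side at that end, and that should raise the barrier. The forecaster expected N5-C4 to be the shorter of the two forming bonds at the transition state. N3-C1 should stay the longer one, since both of its atoms would bear acyl groups and the charge match there should be poor. The forecaster assumed that the azimine would be a reactive dipole and that the alkyne would be a good partner for it. The acetyl group on the anionic nitrogen should temper that reactivity somewhat. The entropy cost should already be largely paid in the complex from which the barrier would be counted. The forecaster pictured a transition state lying roughly midway along the path.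

For the calculation, the level is ωB97M-V/def2-TZVP//B3LYP-D3(BJ)/def2-SVP in the gas phase and the energies are given in free energy (low modes after Grimme, 1 M), unless something else is named; a barrier is counted from the complex of the two partners. The path has a single stage, and its saddle point has a single imaginary frequency of 380i cm-1. The new bonds can be followed by their distances. The path gives N5-C4 measuring 1.40 Å at the product end of the path and N5-C4 measuring 2.00 Å at the transition state. The forecast of 2.15 Å for N5-C4 was 0.15 Å too long, which counts as a hit. The opposite end of partner A shows N3-C1 measuring 1.43 Å at the product end of the path and N3-C1 measuring 2.33 Å at the transition state. On this distance, the forecast of 2.35 Å for N3-C1 was 0.02 Å too long, which counts as a hit.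

Distances alone leave open how much bonding is present in the structure. Charges are IAO charges and bond orders are Wiberg bond orders in the IAO basis, at B3LYP-D3(BJ)/def2-SVP. The two new contacts carry a bond order of 0.41 for N5-C4 at the transition state and a bond order of 0.23 for N3-C1. The bonds of the old frameworks carry a bond order of 1.30 for N5-N9, a bond order of 1.30 for N9-N3 and a bond order of 2.43 for C4-C1. The computed structure has a synchronicity of 0.77 at the transition state. N5-C4 stands at 36% of its change in bond order at the transition state, and N3-C1 stands at 22% of its change in bond order. The two forming bonds have made 29% of their change in bond order on average. The blind forecast that the transition state would be central does not hold: the saddle point is early.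

Charge flow between the partners comes next. Partner A has given up 0.08 e of charge at the transition state, and partner B has taken up 0.08 e of charge at the transition state. For the acylated nitrogen N3 the path gives a charge of -0.33 e on N3 at the reactant end of the path and a charge of -0.25 e on N3 at the transition state. For the methylated end N5 it gives a charge of -0.27 e on N5 at the reactant end of the path and a charge of -0.20 e on N5 at the transition state. The frontier orbitals are the next thing to inspect. The gap from the HOMO of partner B to the LUMO of partner A at B3LYP-D3(BJ)/def2-SVP, 5.7 eV, is larger than the gap from the HOMO of partner A to the LUMO of partner B at B3LYP-D3(BJ)/def2-SVP, 4.6 eV.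

What remains is the energy of reaching this structure. The electronic distortion energy of partner A at B3LYP-D3(BJ)/def2-SVP in the gas phase, 11.2 kcal/mol, is larger than that of partner B, 9.1 kcal/mol. Against that cost stands an electronic interaction energy of -20.3 kcal/mol between the two distorted partners at the transition state at B3LYP-D3(BJ)/def2-SVP in the gas phase. Over the whole step, the calculation arrives at a reaction energy of -52.6 kcal/mol in free energy (low modes after Grimme, 1 M) between the minima at the two ends of the path at ωB97M-V/def2-TZVP//B3LYP-D3(BJ)/def2-SVP in the gas phase. How high is the barrier itself? The barrier in free energy (low modes after Grimme, 1 M) above the complex of the two partners in the gas phase, always with the saddle point and the minima on both sides as optimised at B3LYP-D3(BJ)/def2-SVP, comes to 14.6 kcal/mol at B3LYP-D3(BJ)/def2-SVP, 16.0 kcal/mol at M06-2X/6-31G(d), 18.0 kcal/mol at M06-2X/def2-TZVP, 12.5 kcal/mol at PBE0-D3(BJ)/def2-SVP and 17.3 kcal/mol at ωB97M-V/def2-TZVP. The blind forecast of 22.0 kcal/mol for the barrier in free energy (low modes after Grimme, 1 M) above the complex of the two partners at ωB97M-V/def2-TZVP//B3LYP-D3(BJ)/def2-SVP in the gas phase was 4.7 kcal/mol too high.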